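Which bonds have to be made and broken in `FC(F)(F)[C:2]([CH:1]=[CH2:4])=[O:6].C1C[CH:5]=[CH:7]O1>>FC(F)(F)[C:2]1=[CH:1][CH2:4][C@@H:5]2CCO[C@@H:7]2[O:6]1`?

C4-C5 forms and O6-C7 forms: those are the two new bonds. Against them stand three double bonds: C4-C1 drops to a single bond, C2-O6 drops to a single bond, and C5-C7 drops to a single bond.

As drawn, from left to right, this step is a hetero-Diels-Alder reaction of a heterodiene with an alkene.

Take the left side of the arrow. The heterodiene is a ketone: its carbonyl carbon C2, double-bonded to O6, carries the trifluoromethyl group and a vinyl group made of C1 and the methylene end C4. The alkene is a five-membered ring of four carbons and one oxygen, with C5-C7 as the double bond inside the ring. C7 is bonded to the ring oxygen, and C5 to a ring methylene carbon.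

On the right side stands one molecule with two rings. C1-C2 rises to a double bond, and C4 links C1 to C5. The new six-membered ring runs through C2, C1, C4, C5, C7 and O6, and it shares C5-C7 with the five-membered ring. C7 now carries two oxygens, O6 and the ring oxygen, along with one hydrogen. C5 and C7 are both stereocentres as drawn.

The geometries come from B3LYP-D3(BJ)/def2-SVP and stay the same at both levels; each reaction energy is taken between the separate, relaxed molecules of the two sides; electronic energies in the gas phase are used throughout. From B3LYP-D3(BJ)/def2-SVP to B3LYP-D3(BJ)/def2-TZVP this step's reaction energy goes from -39.2 kcal/mol to -31.8 kcal/mol: the reaction energy shifts by +7.4 kcal/mol. In this class, with 174 steps counted, shifts run from +6.6 kcal/mol to +7.9 kcal/mol in eight cases of ten, with a median of +7.1 kcal/mol; this step is among those counted and lies inside that span. For a further step in this class, add 7.1 kcal/mol to the value at B3LYP-D3(BJ)/def2-SVP, and the result estimates that step's reaction energy at B3LYP-D3(BJ)/def2-TZVP, give or take 0.8 kcal/mol, as far as that span reaches from the median; such a margin covers the move from one level to the other and says nothing of the error left at the second. This step by the rule: -39.2 kcal/mol plus 7.1 kcal/mol comes to -32.1 kcal/mol, where B3LYP-D3(BJ)/def2-TZVP gives -31.8 kcal/mol; the difference, 0.3 kcal/mol, is inside the margin.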